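The ring of `COC(=O)C[c:11]1[n:7][n:4][cH:1][n:10][n:2]1` has six atoms, four nitrogens and two carbons. C11 carries a methylene group, and that methylene carries the methyl ester group; C1 carries a hydrogen. N2 and N7 stand beside C11, and N4 and N10 stand beside C1. The partner, `[CH:3]#[CH:5]`, has one hydrogen on C3 and one on C5.

The step as drawn is `COC(=O)C[c:11]1[n:7][n:4][cH:1][n:10][n:2]1.[CH:3]#[CH:5]>>COC(=O)C[C@@:11]12[N:7]=[N:4][C@@H:1]([N:10]=[N:2]1)[CH:5]=[CH:3]2`.

The step drawn here, read from left to right, is a Diels-Alder reaction of an azine with an alkyne.

Two bonds form, C11-C3 and C1-C5. In the product `COC(=O)C[C@:11]12[CH:3]=[CH:5][C@H:1]([N:10]=[N:2]1)[N:4]=[N:7]2`, C11 and C1 are linked by three bridges: one through N7 and N4, one through N2 and N10, and one through C3 and C5. N2-N10 rises to a double bond, and N7-N4 rises to a double bond. The triple bond between C3 and C5 is drawn double in the product.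

The saddle point and the minima on both sides were optimised at B3LYP-D3(BJ)/def2-SVP, and every other level here is a single point on those structures. How high is the barrier at the level of the geometry? What does each other level give for the barrier and for the reaction energy?

Here the level is B3LYP-D3(BJ)/def2-SVP in the gas phase, energies are told in electronic energy and a barrier is measured from the separated molecules, save where something else is named. Bringing the alkyne onto the ring takes an 11.1 kcal/mol barrier in electronic energy above the separated molecules at B3LYP-D3(BJ)/def2-SVP in the gas phase. The step as a whole has a reaction energy of -43.2 kcal/mol in electronic energy between the separate, relaxed molecules of the two sides at B3LYP-D3(BJ)/def2-SVP in the gas phase.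

Two of the single points swap the basis set alone. The first of them gives a 9.4 kcal/mol barrier in electronic energy above the separated molecules at B3LYP-D3(BJ)/6-31G(d)//B3LYP-D3(BJ)/def2-SVP in the gas phase. Over the whole step it yields a reaction energy of -46.2 kcal/mol in electronic energy between the separate, relaxed molecules of the two sides at B3LYP-D3(BJ)/6-31G(d)//B3LYP-D3(BJ)/def2-SVP in the gas phase. Put against the starting level, with B3LYP-D3(BJ)/def2-SVP as the reference, B3LYP-D3(BJ)/6-31G(d)//B3LYP-D3(BJ)/def2-SVP gives a barrier, counted from the separated molecules, that is 1.7 kcal/mol lower, in electronic energy in the gas phase.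

The second gives a 14.7 kcal/mol barrier in electronic energy above the separated molecules at B3LYP-D3(BJ)/def2-TZVP//B3LYP-D3(BJ)/def2-SVP in the gas phase. Over the whole step it yields a reaction energy of -37.8 kcal/mol in electronic energy between the separate, relaxed molecules of the two sides at B3LYP-D3(BJ)/def2-TZVP//B3LYP-D3(BJ)/def2-SVP in the gas phase. With B3LYP-D3(BJ)/def2-SVP as the reference, B3LYP-D3(BJ)/def2-TZVP//B3LYP-D3(BJ)/def2-SVP gives a barrier, counted from the separated molecules, that is 3.6 kcal/mol higher, in electronic energy in the gas phase.

The remaining two single points use a different functional name altogether. One of them gives a 16.3 kcal/mol barrier in electronic energy above the separated molecules at ωB97M-V/def2-TZVP//B3LYP-D3(BJ)/def2-SVP in the gas phase. For the whole step it yields a reaction energy of -41.5 kcal/mol in electronic energy between the separate, relaxed molecules of the two sides at ωB97M-V/def2-TZVP//B3LYP-D3(BJ)/def2-SVP in the gas phase. With B3LYP-D3(BJ)/def2-SVP as the reference, ωB97M-V/def2-TZVP//B3LYP-D3(BJ)/def2-SVP gives a barrier, counted from the separated molecules, that is 5.2 kcal/mol higher, in electronic energy in the gas phase.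

The last one gives a 17.2 kcal/mol barrier in electronic energy above the separated molecules at ωB97X-D/6-311+G(d,p)//B3LYP-D3(BJ)/def2-SVP in the gas phase. For the whole step it yields a reaction energy of -41.4 kcal/mol in electronic energy between the separate, relaxed molecules of the two sides at ωB97X-D/6-311+G(d,p)//B3LYP-D3(BJ)/def2-SVP in the gas phase. With B3LYP-D3(BJ)/def2-SVP as the reference, ωB97X-D/6-311+G(d,p)//B3LYP-D3(BJ)/def2-SVP gives a barrier, counted from the separated molecules, that is 6.1 kcal/mol higher, in electronic energy in the gas phase.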